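Which groups sit on or next to the reacting atoms? The step as drawn is `C/[CH:8]=[CH:7]\CO.FC(F)(F)[C:9](=[O:1])[O:6][OH:3]>>C[C@@H:8]1[C@H:7](CO)[O:3]1.FC(F)(F)[C:9]([OH:1])=[O:6]`.

As drawn, from left to right, this step is an epoxidation of an alkene by a peracid (the Prilezhaev reaction).

What do the two alkene carbons carry? C8 bears a methyl group and one hydrogen. C7 bears a hydroxymethyl group and one hydrogen. These two groups are drawn cis across the double bond.

What surrounds the oxygen-oxygen bond of the peracid? C9 bears a trifluoromethyl group, a double bond to O1 and a single bond to O6. O6 is joined to O3, and O3 carries H3.

What stands on the product side? One product is an epoxide, a three-membered ring of C8, C7 and O3, with the methyl group on C8 and the hydroxymethyl group on C7, drawn cis. The other product is a carboxylic acid, with its trifluoromethyl group on C9.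

Which bonds are new, and which are gone? C8-O3 and C7-O3 are new bonds, and H3-O1 is a new bond as well. O3-O6 breaks as O3 leaves O6. O3-H3 breaks as H3 passes from O3 to O1. C8-C7 drops to a single bond, O6-C9 rises to a double bond, and C9-O1 drops to a single bond.

The two levels differ in how the energy is computed, not in the structures: the geometries are those of B3LYP-D3(BJ)/def2-SVP; all energies are electronic energies in the gas phase; a reaction energy is the difference between the separate, relaxed molecules of the two sides.

This step's reaction energy reads -60.7 kcal/mol at M06-2X/def2-TZVP and -57.4 kcal/mol at ωB97M-V/def2-TZVP, a shift of +3.3 kcal/mol.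

For this class (503 counted steps), the shift has a median of +3.1 kcal/mol, eight of ten from +2.5 kcal/mol to +3.8 kcal/mol; this step, one of those counted, lies inside that span.

Given a further step of the class, the class's rule gives that step's reaction energy at ωB97M-V/def2-TZVP as the one at M06-2X/def2-TZVP plus 3.1 kcal/mol; 0.7 kcal/mol is the margin, as far as that span reaches from the median; what the margin covers is the shift's spread among the counted steps, not the error of either level.

Worked on this step, -60.7 kcal/mol plus 3.1 kcal/mol makes -57.6 kcal/mol; at ωB97M-V/def2-TZVP the calculation gives -57.4 kcal/mol, a gap of 0.2 kcal/mol, inside the margin.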